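`C[C:1]#[N+:4][CH2-:7].FC(F)[C:8](C1CC1)=[O:9]>>C[C:1]1=[N:4][CH2:7][O:9][C@:8]1(C(F)F)C1CC1`

`[CH:1]#[N+:4][CH2-:7].FC(F)[C:8](C1CC1)=[O:9]>>FC(F)[C@@:8]1(C2CC2)[CH:1]=[N:4][CH2:7][O:9]1`

The pair shown is made of two reactions of a single class: each time, from left to right as drawn, a 1,3-dipolar cycloaddition of a nitrile ylide to a carbonyl group.

The methyl member and the hydrogen member share one ketone on the left-hand side: C8 is its carbonyl carbon, double-bonded to O9, and it carries a difluoromethyl group and a cyclopropyl group. The partner of the ketone on that side is a nitrile ylide, a three-atom chain of C1, N4 and C7. It has a carbon-nitrogen triple bond at the C1 end, a positive formal charge on N4, and a methylene end at C7 with the negative formal charge. The right-hand side of each member is one neutral molecule, with a five-membered ring running C1, N4, C7, O9, C8 and back to C1. New on that side are C1-C8 and C7-O9, two bonds the left-hand side lacks. C8-O9 drops to a single bond. The carbon-nitrogen triple bond is gone too, drawn as a double bond in the ring. The one group that changes is the group on C1: a methyl group in the methyl member, a hydrogen atom in the hydrogen member. On the left-hand side it sits on the ylide's end carbon. On the right-hand side it sits on the same atom, now the ring carbon joined to N4 and C8, so on each side it stands directly on an atom whose bonds change.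

For both members the reaction energy is taken between the separate, relaxed molecules of the two sides, right-hand side less left-hand side; the reaction energies compared are electronic ones, from the single level B3LYP-D3(BJ)/def2-SVP; the four numbers rest on the structures optimised in the gas phase; a difference of 1.0 kcal/mol or less is too close to call; above that, the lower reaction energy is the more negative or less positive one.

In the gas phase the reaction energy of the methyl member is -58.6 kcal/mol and that of the hydrogen member -55.2 kcal/mol, so that the methyl member lies 3.4 kcal/mol lower.

For the reaction energy in a conductor-like polarizable continuum model of acetonitrile the calculation returns -56.7 kcal/mol for the methyl member and -53.1 kcal/mol for the hydrogen member: a difference of 3.6 kcal/mol, and the methyl member lies lower.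

Run the hydrogen member's reaction forwards and the methyl member's backwards, on paper: the energy of that exchange is the hydrogen member's reaction energy less the methyl member's.

Between the gas phase and the conductor-like model of acetonitrile the shifts in reaction energy are +1.9 kcal/mol for the methyl member, +2.1 kcal/mol for the hydrogen member; the difference reads +3.4 kcal/mol in the gas phase and +3.6 kcal/mol in the conductor-like model of acetonitrile and so changes by 0.2 kcal/mol.

The count for this class covers 38 pairs built from 39 reactions: a pair's difference changes by a median of 0.3 kcal/mol, against 2.2 kcal/mol for a reaction energy alone, both as sizes; in eight pairs out of ten the change is 0.6 kcal/mol or less; of 26 pairs with a lower member in the gas phase, that member is still the lower in the conductor-like model of acetonitrile in 24, the other one in none, and the call is too close in 2; this pair is one of the pairs counted for the class.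

For one more pair from the class, carry the difference in the gas phase over unchanged; eight times out of ten the difference in the conductor-like model of acetonitrile lies within 0.6 kcal/mol of that; in 24 of the 26 ranked pairs the lower member stays the same; a difference changes by 0.3 kcal/mol in the median, a reaction energy on its own shifts by 2.2 kcal/mol: at least twice as much; the counts compare one setting with the other and give no verdict on the continuum model.

For this pair the rule is off by 0.2 kcal/mol, a miss within the 0.6 kcal/mol that covers eight pairs in ten; in the gas phase as in the conductor-like model of acetonitrile, the lower reaction energy belongs to the methyl member.

How often such an estimate holds was counted on some computed cases of the class; for further cases it may hold less often.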